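I take the drawing as it stands: `C1COC([CH2:3][OH:1])O1.C1CC1[N:8]=[CH2:7]>>C1COC([CH:3]=[O:1])O1.C1CC1[NH:8][CH3:7]`. On the left, C3 carries the hydroxyl group O1-H1 and the hydrogen H3. C3 is also bonded to a ring carbon that bears both ring oxygens. That ring has five atoms, two of them oxygen. In the other molecule, C7 is a methylene end, doubly bonded to N8. N8 carries a cyclopropyl group.

Now I read off the changes. H3-C7 forms, and H1-N8 forms. H3-C3 breaks, and O1-H1 breaks. C3-O1 rises to a double bond. C7-N8 drops to a single bond. The step drawn here, read from left to right, is an uncatalysed transfer of two hydrogens from an alcohol to an imine.

How high is the saddle point of this step? Which kind of energy do I quote, and from which zero do I count? I fix my convention now: unless the sentence names something else, read every energy as electronic energy at ωB97M-V/def2-TZVP on geometries from B3LYP-D3(BJ)/def2-SVP in the gas phase and every barrier as measured from the separated molecules. On that footing, the step has a barrier of 29.7 kcal/mol in electronic energy above the separated molecules at ωB97M-V/def2-TZVP//B3LYP-D3(BJ)/def2-SVP in the gas phase.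

I go through the kinds of energy one at a time. Zero-point energy comes in next, and I write down a barrier of 27.8 kcal/mol in electronic energy with zero-point energy above the separated molecules at ωB97M-V/def2-TZVP//B3LYP-D3(BJ)/def2-SVP in the gas phase. Then I take enthalpy, which gives a barrier of 27.2 kcal/mol in enthalpy above the separated molecules at ωB97M-V/def2-TZVP//B3LYP-D3(BJ)/def2-SVP in the gas phase. Free energy is my next stop, and here I get a barrier of 40.2 kcal/mol in free energy (harmonic, 1 atm) above the separated molecules at ωB97M-V/def2-TZVP//B3LYP-D3(BJ)/def2-SVP in the gas phase.

The soft vibrations need a decision. In the treatment of low modes after Grimme, each vibration's entropy lies between that of a harmonic oscillator and that of a free rotor, the softer the vibration the closer to the rotor, while zero-point energy and enthalpy stay harmonic. With that treatment I arrive at a barrier of 41.0 kcal/mol in free energy (low modes after Grimme, 1 atm) above the separated molecules at ωB97M-V/def2-TZVP//B3LYP-D3(BJ)/def2-SVP in the gas phase.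

The standard state is my last switch. The harmonic treatment now gives a barrier of 38.3 kcal/mol in free energy (harmonic, 1 M) above the separated molecules at ωB97M-V/def2-TZVP//B3LYP-D3(BJ)/def2-SVP in the gas phase. The low-mode treatment gives a barrier of 39.1 kcal/mol in free energy (low modes after Grimme, 1 M) above the separated molecules at ωB97M-V/def2-TZVP//B3LYP-D3(BJ)/def2-SVP in the gas phase.

Each of these barriers starts from the separated molecules. Now I move the zero. The two molecules also form a complex, and that complex is the minimum at the reactant end of the path. From this minimum I take a barrier of 39.1 kcal/mol in electronic energy above the complex of the two partners at ωB97M-V/def2-TZVP//B3LYP-D3(BJ)/def2-SVP in the gas phase. The low-mode count from there comes to a barrier of 36.9 kcal/mol in free energy (low modes after Grimme, 1 atm) above the complex of the two partners at ωB97M-V/def2-TZVP//B3LYP-D3(BJ)/def2-SVP in the gas phase.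

How far apart do the two zeros lie? Counted from the complex of the two partners the barrier in electronic energy at B3LYP-D3(BJ)/def2-SVP in the gas phase is 14.8 kcal/mol higher than counted from the separated molecules. One caution: in a basis of this size each partner borrows the other's basis functions once the two are close, which lowers the complex and the transition state by a few kcal/mol against the separated molecules (basis-set superposition).

Where does the step lead?

The step ends with a reaction energy that comes to 3.8 kcal/mol in electronic energy between the minima at the two ends of the path at ωB97M-V/def2-TZVP//B3LYP-D3(BJ)/def2-SVP in the gas phase.

The geometry calculation has a reaction energy that comes to 6.5 kcal/mol in electronic energy between the minima at the two ends of the path at B3LYP-D3(BJ)/def2-SVP in the gas phase.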